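Both paths start from the same two molecules: `c1coc([C:7]#[CH:5])c1`, a furan ring carrying a carbon-carbon triple bond, and `C[S:2][OH:9]`, in which S2 bears a methyl group and O9. In the alkyne, C7 is joined to the ring and C5 carries one hydrogen. The triple bond offers these two carbons to S2, and the fork lies in which carbon takes the sulfur and which takes H9.

The sulfur at less substituted carbon path is drawn as `c1coc([C:7]#[CH:5])c1.C[S:2][OH:9]>>C[S@:2](/[CH:5]=[CH:7]/c1ccco1)=[O:9]`. Here C5-S2 forms at the terminal carbon, C7-H9 forms at the ring-bearing carbon, and O9-H9 breaks. The sulfur at more substituted carbon path is drawn as `c1coc([C:7]#[CH:5])c1.C[S:2][OH:9]>>C[S@@:2]([C:7](c1ccco1)=[CH2:5])=[O:9]`. Here the roles of the two carbons are exchanged: C7-S2 forms, C5-H9 forms, and O9-H9 breaks. On each path two bonds form and one breaks. H9 travels from O9 to a carbon of the former triple bond, O9 stays on S2, and S2 ends up bonded to the methyl group, to O9 and to a new vinyl carbon. The products differ in the position of the sulfur: in `C[S@@:2](=[O:9])/[CH:5]=[CH:7]/c1ccco1` the sulfur and the furan ring stand on neighbouring carbons of the double bond, whereas in `[CH2:5]=[C:7](c1ccco1)[S@:2](C)=[O:9]` both stand on C7 and C5 is a methylene end.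

Several questions are open. How far has each changing bond come at each saddle point? What barrier does each path show? Does the gap between the two barriers name one path over the other? And where do the two saddle points differ?

Progress along a bond is read from its order: by bond order is meant the Wiberg bond order in the IAO basis, by charge the IAO charge, at B3LYP-D3(BJ)/def2-SVP. Take the sulfur at less substituted carbon path. C5-S2 has covered 49% of the way to its product bond order at the transition state of the sulfur at less substituted carbon path, and C7-H9 has covered 30% of the way to its product bond order. On the sulfur at more substituted carbon path the same question goes to C7-S2 and C5-H9. C7-S2 has covered 45% of the way to its product bond order at the transition state of the sulfur at more substituted carbon path, and C5-H9 has covered 32% of the way to its product bond order. As to where the saddle points stand on their paths, the transition state is early in both paths.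

The heights come next, under one convention: the setting, unless another is named: electronic energy, ωB97M-V/def2-TZVP//B3LYP-D3(BJ)/def2-SVP, the gas phase, with a barrier measured from the separated molecules. The two barriers stand side by side in the calculation: the barrier in electronic energy above the separated molecules at ωB97M-V/def2-TZVP//B3LYP-D3(BJ)/def2-SVP in the gas phase on the sulfur at more substituted carbon path, 11.0 kcal/mol, and that on the sulfur at less substituted carbon path, 11.6 kcal/mol, are about the same. Written as a gap, the barrier in electronic energy above the separated molecules at ωB97M-V/def2-TZVP//B3LYP-D3(BJ)/def2-SVP in the gas phase of the sulfur at less substituted carbon path and that of the sulfur at more substituted carbon path lie 0.6 kcal/mol apart, which counts as about the same. On the question of a verdict, the sulfur at more substituted carbon path and the sulfur at less substituted carbon path lie too close to name a winner.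

What, then, tells the two saddle points apart? For the O9-H9 bond and its two atoms, the two paths are about the same in the share of its change in bond order that O9-H9 has made, the charge on O9 and the charge on H9, all at the transition state. The remaining questions concern the bonds within each path. How do the three changing bonds of the sulfur at less substituted carbon path stand against one another? At the transition state of the sulfur at less substituted carbon path, C5-S2 is further along than C7-H9. C5-S2 is further along than O9-H9 at the transition state of the sulfur at less substituted carbon path, while at the transition state of the sulfur at less substituted carbon path, O9-H9 and C7-H9 are about equally far along. For the two bonds to H9 on the other path, O9-H9 and C5-H9 are about equally far along at the transition state of the sulfur at more substituted carbon path.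

The atoms that meet are the other place to look. What charges do the two alkyne carbons and S2 carry at each saddle point? The computed structure shows C7 with a charge of -0.20 e at the transition state of the sulfur at less substituted carbon path, C5 with a charge of -0.23 e and S2 with a charge of 0.66 e. Beside these stand C5 with a charge of -0.35 e at the transition state of the sulfur at more substituted carbon path, C7 with a charge of -0.05 e and S2 with a charge of 0.64 e.

Beyond the saddle points lie the two products. The reaction energy in electronic energy between the separate, relaxed molecules of the two sides at ωB97M-V/def2-TZVP//B3LYP-D3(BJ)/def2-SVP in the gas phase on the sulfur at less substituted carbon path, -34.8 kcal/mol, is lower than that on the sulfur at more substituted carbon path, -33.2 kcal/mol. One further pair of barriers completes the case. The barrier in electronic energy above the separated molecules at B3LYP-D3(BJ)/def2-SVP in the gas phase on the sulfur at more substituted carbon path, 4.6 kcal/mol, is lower than that on the sulfur at less substituted carbon path, 6.4 kcal/mol.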